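How high is the barrier when this ring gives up dihydrogen, and which number does "the barrier" actually mean?

Let us read the drawing first: `Clc1cccc([C:10]2=[CH:8][CH2:1][CH:2]=[CH:6][CH2:5]2)c1>>Clc1cccc(-[c:10]2[cH:8][cH:1][cH:2][cH:6][cH:5]2)c1.[H][H]`. C1 carries H1 and sits between C8 and C2. C5 carries H5 and sits between C10 and C6. The chlorophenyl group stands on C10, right next to C5. H1-C1 and C5-H5 break, and H1-H5 forms.

As drawn, from left to right, this step is a loss of dihydrogen from a cyclohexa-1,4-diene to an arene.

From the structures alone, what would one expect? The forecaster pictured both hydrogens moving toward each other in one tight cyclic motion. It reasoned that this motion would be costly, and that the developing arene ring would soften the cost slightly. For the overall energy, the forecaster reasoned that the bonds lost and gained would be roughly balanced by the stabilization of the new ring. It expected the extra conjugation of the product to tip the step mildly downhill.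

Now for the numbers, with the convention stated once. Energies are given in electronic energy at ωB97M-V/def2-TZVP//B3LYP-D3(BJ)/def2-SVP in the gas phase, unless something else is named, and a barrier is counted from the reactant at its lowest located minimum.

The calculation gives a barrier of 49.5 kcal/mol in electronic energy above the reactant at its lowest located minimum at ωB97M-V/def2-TZVP//B3LYP-D3(BJ)/def2-SVP in the gas phase. As for that climb, the blind forecast of 46.0 kcal/mol for the barrier in electronic energy above the reactant at its lowest located minimum at ωB97M-V/def2-TZVP//B3LYP-D3(BJ)/def2-SVP in the gas phase was 3.5 kcal/mol too low.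

The path also has a minimum at its reactant end, and that point can serve as a starting point of its own. The figure for that start is a barrier of 49.5 kcal/mol in electronic energy above the minimum at the reactant end of the path at ωB97M-V/def2-TZVP//B3LYP-D3(BJ)/def2-SVP in the gas phase.

Next, keep the geometries as they are and vary only the method of the energy. The barrier in electronic energy above the reactant at its lowest located minimum in the gas phase, always with the saddle point and the minima on both sides as optimised at B3LYP-D3(BJ)/def2-SVP, comes to 46.3 kcal/mol at B3LYP-D3(BJ)/def2-SVP, 46.4 kcal/mol at B3LYP-D3(BJ)/def2-TZVP, 46.3 kcal/mol at PBE0-D3(BJ)/def2-SVP, 51.1 kcal/mol at ωB97X-D/6-311+G(d,p) and 49.5 kcal/mol at ωB97M-V/def2-TZVP.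

Each of these can also be set beside the value from the geometry's own method. In the first comparison, set against B3LYP-D3(BJ)/def2-SVP, B3LYP-D3(BJ)/def2-TZVP//B3LYP-D3(BJ)/def2-SVP moves the barrier, counted from the reactant at its lowest located minimum, by 0.2 kcal/mol, which counts as about the same, both in electronic energy in the gas phase. In the second, set against B3LYP-D3(BJ)/def2-SVP, PBE0-D3(BJ)/def2-SVP//B3LYP-D3(BJ)/def2-SVP moves the barrier, counted from the reactant at its lowest located minimum, by 0.1 kcal/mol, which counts as about the same, both in electronic energy in the gas phase. In the third, set against B3LYP-D3(BJ)/def2-SVP, ωB97X-D/6-311+G(d,p)//B3LYP-D3(BJ)/def2-SVP raises the barrier, counted from the reactant at its lowest located minimum, by 4.9 kcal/mol, both in electronic energy in the gas phase.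

That leaves the question of where the step leads. The two ends of the path lie apart by a reaction energy of -0.5 kcal/mol in electronic energy between the minima at the two ends of the path at ωB97M-V/def2-TZVP//B3LYP-D3(BJ)/def2-SVP in the gas phase. Beside it stands a reaction energy of -2.8 kcal/mol in electronic energy between the minima at the two ends of the path at B3LYP-D3(BJ)/def2-SVP in the gas phase.

The two products can also be taken apart, each molecule relaxed on its own. That count comes to a reaction energy of 0.6 kcal/mol in electronic energy between the separate, relaxed molecules of the two sides at ωB97M-V/def2-TZVP//B3LYP-D3(BJ)/def2-SVP in the gas phase. The blind forecast of -4.0 kcal/mol for the reaction energy in electronic energy between the separate, relaxed molecules of the two sides at ωB97M-V/def2-TZVP//B3LYP-D3(BJ)/def2-SVP in the gas phase was 4.6 kcal/mol too low.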